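Student: When somebody quotes "the barrier" of this cycloaddition, which number do they mean?

Tutor: Let us begin with the structures as drawn. The diene `[CH2:5]=[CH:9]/[CH:2]=[CH:3]/F` has four carbon atoms in a row, C3, C2, C9 and C5, with a fluorine atom on C3 and a plain methylene end at C5. The alkene `CO/[CH:1]=[CH:6]/C=O` has a methoxy group on C1 and an aldehyde group on C6. C5-C1 forms and C3-C6 forms, C9-C2 rises to a double bond, C5-C9, C2-C3 and C1-C6 drop to single bonds, and the product `CO[C@H]1CC=C[C@H](F)[C@@H]1C=O` is a cyclohexene. At the saddle point the reacting atoms form a ring of six atoms, in the endo shape.

A forecaster who saw only these structures reasoned that the methoxy group feeds electron density into the alkene while the aldehyde group pulls it out. The forecaster argued that this push and pull should make the alkene a weaker electrophile. It therefore expected a barrier somewhat raised for two moderately activated partners. For the reaction energy the forecaster reasoned that two pi bonds would be traded for two sigma bonds. It expected a strong release of energy, and it thought that the conjugation given up in both partners should take something away from that release.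

Now a convention is needed: what follows is electronic energy at ωB97M-V/def2-TZVP on geometries from B3LYP-D3(BJ)/def2-SVP in the gas phase wherever nothing else is named, with each barrier counted from the separated molecules. In that convention the saddle point stands at a barrier of 23.9 kcal/mol in electronic energy above the separated molecules at ωB97M-V/def2-TZVP//B3LYP-D3(BJ)/def2-SVP in the gas phase. The blind forecast of 22.0 kcal/mol for the barrier in electronic energy above the separated molecules at ωB97M-V/def2-TZVP//B3LYP-D3(BJ)/def2-SVP in the gas phase was 1.9 kcal/mol too low, which counts as a hit. For the product side the calculation finds a reaction energy of -38.3 kcal/mol in electronic energy between the separate, relaxed molecules of the two sides at ωB97M-V/def2-TZVP//B3LYP-D3(BJ)/def2-SVP in the gas phase. On that energy, the blind forecast of -34.0 kcal/mol for the reaction energy in electronic energy between the separate, relaxed molecules of the two sides at ωB97M-V/def2-TZVP//B3LYP-D3(BJ)/def2-SVP in the gas phase was 4.3 kcal/mol too high.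

Next, the starting point of the count. The two partners can form a complex on the way to the saddle point, and from there the same saddle point has a barrier of 24.1 kcal/mol in electronic energy above the complex of the two partners at ωB97M-V/def2-TZVP//B3LYP-D3(BJ)/def2-SVP in the gas phase. At the level of the geometry itself, counted from the complex of the two partners the barrier in electronic energy at B3LYP-D3(BJ)/def2-SVP in the gas phase is 1.7 kcal/mol higher than counted from the separated molecules. One caution: in a basis of this size each partner borrows the other's basis functions once the two are close, which lowers the complex and the transition state by a few kcal/mol against the separated molecules (basis-set superposition).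

Then the level of theory, with the geometries left untouched: keeping the structures of the saddle point and of the minima on both sides as B3LYP-D3(BJ)/def2-SVP gave them, the barrier in electronic energy above the separated molecules in the gas phase is 17.4 kcal/mol at B3LYP-D3(BJ)/def2-SVP, 17.2 kcal/mol at B3LYP-D3(BJ)/6-31G(d), 21.0 kcal/mol at M06-2X/6-311+G(d,p), 22.9 kcal/mol at M06-2X/def2-TZVP and 23.9 kcal/mol at ωB97M-V/def2-TZVP. Against the geometry's own level, going from B3LYP-D3(BJ)/def2-SVP to B3LYP-D3(BJ)/6-31G(d)//B3LYP-D3(BJ)/def2-SVP, in electronic energy in the gas phase, moves the barrier, counted from the separated molecules, by 0.2 kcal/mol, which counts as about the same. With another functional, going from B3LYP-D3(BJ)/def2-SVP to M06-2X/6-311+G(d,p)//B3LYP-D3(BJ)/def2-SVP, in electronic energy in the gas phase, raises the barrier, counted from the separated molecules, by 3.6 kcal/mol. With that functional in the other basis, going from B3LYP-D3(BJ)/def2-SVP to M06-2X/def2-TZVP//B3LYP-D3(BJ)/def2-SVP, in electronic energy in the gas phase, raises the barrier, counted from the separated molecules, by 5.5 kcal/mol.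

The medium comes at the end. For toluene, going from the gas phase to the SMD (solvation model based on density) continuum model of toluene at B3LYP-D3(BJ)/def2-SVP, in electronic energy, moves the barrier, counted from the separated molecules, by 0.5 kcal/mol, which counts as about the same. For acetonitrile, going from the gas phase to the SMD (solvation model based on density) continuum model of acetonitrile at B3LYP-D3(BJ)/def2-SVP, in electronic energy, moves the barrier, counted from the separated molecules, by 0.3 kcal/mol, which counts as about the same.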